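`[BH3-:5][NH3+:4].FC(F)(F)[C:9](c1ccccc1Cl)=[O:8]>>[BH2:5][NH2:4].FC(F)(F)[C@@H:9](c1ccccc1Cl)[OH:8]`

`[BH3-:5][NH3+:4].COc1cccc([C:9](C(F)(F)F)=[O:8])c1>>[BH2:5][NH2:4].COc1cccc([C@@H:9](C(F)(F)F)[OH:8])c1`

Taken from left to right as drawn, the one reaction is a transfer of two hydrogens from an amine borane to a carbonyl group and so is the other.

The one change between the two reactions is the ring on C9: the 2-chlorophenyl member carries a 2-chlorophenyl group there, and the 3-methoxyphenyl member carries a 3-methoxyphenyl group. On the left-hand side of each reaction stand two molecules. One is the amine borane, drawn with a formal negative charge on B5 and a formal positive charge on N4. The other is a ketone, with C9 as its carbonyl carbon, O8 as its oxygen, and a trifluoromethyl group and the ring on C9. On the right-hand side stand an uncharged molecule built on B5 and N4 and a secondary alcohol built on C9. In both members, the right-hand side has two bonds that the left-hand side has not, H4-O8 and H5-C9, while H4-N4 and B5-H5 are gone. C9-O8 drops to a single bond. The changed group sits directly on C9, an atom whose bonds change, on both sides of the reaction. Its ring carbon bonded to C9 is the point of reference for the substituent. In the 2-chlorophenyl member the chlorine stands one ring bond away from that carbon, and in the 3-methoxyphenyl member the methoxy group stands two ring bonds away from it.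

Structures are not part of the comparison: reactants and products are those optimised at B3LYP-D3(BJ)/def2-SVP for both levels; reaction energies are ranked with their signs, the more negative being the lower, and not ranked at 1.0 kcal/mol or less apart; both reaction energies are defined alike: the difference between the separate, relaxed molecules of the two sides, with the left-hand side subtracted; only the level changes; the reaction energies stay electronic and in the gas phase.

The 2-chlorophenyl member has a reaction energy of -29.1 kcal/mol at B3LYP-D3(BJ)/def2-SVP, the 3-methoxyphenyl member one of -23.2 kcal/mol; the 2-chlorophenyl member's reaction energy is the lower of the two, by 5.9 kcal/mol.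

At ωB97M-V/def2-TZVP, -32.1 kcal/mol is computed as the reaction energy of the 2-chlorophenyl member, -26.6 kcal/mol as that of the 3-methoxyphenyl member: the 2-chlorophenyl member is lower in reaction energy by 5.5 kcal/mol.

Subtracting the 2-chlorophenyl member's reaction energy from the 3-methoxyphenyl member's gives the energy of a formal exchange: the 3-methoxyphenyl member's reaction forwards, the 2-chlorophenyl member's backwards.

The step from B3LYP-D3(BJ)/def2-SVP to ωB97M-V/def2-TZVP changes the reaction energy of the 2-chlorophenyl member by -3.0 kcal/mol and that of the 3-methoxyphenyl member by -3.4 kcal/mol; the difference reads +5.9 kcal/mol at B3LYP-D3(BJ)/def2-SVP and +5.5 kcal/mol at ωB97M-V/def2-TZVP and so changes by 0.4 kcal/mol.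

The count for this class covers 271 pairs built from 249 reactions: a reaction energy shifts by 1.7 kcal/mol in the median, a difference by 0.5 kcal/mol (sizes only); eight in ten differences change by 1.3 kcal/mol at most; 198 pairs can be ranked at B3LYP-D3(BJ)/def2-SVP, and at ωB97M-V/def2-TZVP the ranking is unchanged in 183, reversed in none and lost, as too close, in 15; that count includes this pair.

Looking ahead to the next pair of this class, the difference at B3LYP-D3(BJ)/def2-SVP serves as the estimate at ωB97M-V/def2-TZVP, to within 1.3 kcal/mol eight times out of ten; of the 198 ranked pairs the ranking survives in 183; the 0.5 kcal/mol of a difference compares with 1.7 kcal/mol for a reaction energy on its own: at least double; what is measured is the change of level, not the error of either level.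

For this pair the rule is off by 0.4 kcal/mol, a miss within the 1.3 kcal/mol that covers eight pairs in ten; the 2-chlorophenyl member stays the lower member, at B3LYP-D3(BJ)/def2-SVP and at ωB97M-V/def2-TZVP.

How often such an estimate holds was counted on some computed cases of the class; for further cases it may hold less often.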